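In `CO[c:6]1o[cH:1][cH:3][cH:5]1.C[N:4]=[O:8]>>CO[C@:6]12O[C@H:1]([CH:3]=[CH:5]1)[O:8][N:4]2C`, two bonds have to be made: C6-N4 and C1-O8. The step drawn here, read from left to right, is a hetero-Diels-Alder reaction of a diene with a heterodienophile. What are the two molecules? The diene is a furan that bears a methoxy group. Follow its carbons and you read C6, C5, C3, C1, and the ring oxygen links the two ends, C6 and C1. What sits on those ends? C6 carries the methoxy group and C1 carries a hydrogen. The heterodienophile is nitrosomethane: N4 bears a methyl group and a double bond to O8, and O8 bears nothing else. Which end takes which atom? You join N4 to C6, the carbon with the methoxy group, and O8 to C1, the carbon with the hydrogen. Does any bond have to break outright? None does. Look at the double bonds instead: C6-C5 drops to a single bond, C3-C1 drops to a single bond, C5-C3 rises to a double bond, and N4-O8 drops to a single bond. What is new in the product? A bridge of N4 and O8 now spans C6 and C1, and you have a bicyclic molecule. B3LYP-D3(BJ)/def2-SVP for energies, geometries and harmonic frequencies alike, ideal gases at 298.15 K and 1 atm each; in this class two molecules meet at the saddle point, and barriers count from the separated molecules. The path computed for this step runs through the exo saddle point, though the endo one is lower in energy. From electronic to Gibbs free energy a barrier adds three changes: zero-point energy, thermal enthalpy, and entropy times minus the temperature. For this step the calculation gives 14.4 kcal/mol in electronic energy and 29.2 kcal/mol in free energy: its correction is +14.8 kcal/mol. +14.1 kcal/mol is the entropy term by itself: where two molecules moved and turned freely, one unit does so at the saddle point, and the rest has become vibration. The class is counted over 630 steps: their median correction is +15.1 kcal/mol, and four in five of them fall between +14.2 kcal/mol and +15.9 kcal/mol; the step told here lies inside that range. With 15.1 kcal/mol added, the electronic barrier met the barrier in free energy within 0.9 kcal/mol in at least four of five counted steps; the same serves for a further step of the class. Here: 14.4 kcal/mol plus 15.1 kcal/mol makes 29.5 kcal/mol, against 29.2 kcal/mol computed: 0.3 kcal/mol apart, inside the margin.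

How often such an estimate holds was counted on some computed cases of the class; for further cases it may hold less often.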